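Trace the path of the reaction `C[C:3](C)=[O+:7][O-:9].C1COC(C[OH:5])O1>>C[C:3](C)([O:7][OH:9])[O:5]CC1OCCO1` from the reactant end to the product end, and say where the transition state lies and how the bonds change.

The left-hand partner carries two methyl groups on C3. C3 is drawn with a double bond to O7, O7 bears a formal positive charge, and O7 is joined by a single bond to O9, which bears a formal negative charge. The right-hand partner carries H5 on O5, and O5 sits on a methylene group. That methylene group hangs on a five-membered ring with two oxygen atoms, and both of these ring oxygens are bonded to the ring carbon that carries the methylene group.

The step drawn here, read from left to right, is a gas-phase addition of the O-H bond of a single water or alcohol molecule across a carbonyl oxide.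

Reading the two sides of the arrow, two bonds form and one breaks: C3-O5 is a new bond, O9-H5 is a new bond, and O5-H5 is lost. H5 thus passes from O5 to O9. C3-O7 drops to a single bond, so C3 carries two methyl groups, O7 and O5 on the right of the arrow, and the formal charges are gone there.

To follow these changes along the path, two conventions are needed. The level is B3LYP-D3(BJ)/def2-SVP in the gas phase and the energies are given in electronic energy, unless something else is named; a barrier is counted from the complex of the two partners. Charges are IAO charges and bond orders are Wiberg bond orders in the IAO basis.

The atoms to watch are C3, O5, O9 and H5. 24% into the stretch of the path in which the bonds change, the electronic energy at B3LYP-D3(BJ)/def2-SVP in the gas phase stands at 9.6 kcal/mol above the complex of the two partners; C3-O5 is 2.14 Å long (bond order 0.21), O9-H5 is 1.44 Å long (0.27), O5-H5 is 1.06 Å long (0.61).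

Where does the transition state lie? The transition state lies at 32% of the stretch of the path in which the bonds change. The climb to it comes to a 10.2 kcal/mol barrier in electronic energy above the complex of the two partners at B3LYP-D3(BJ)/def2-SVP in the gas phase. The same saddle point carries a 10.7 kcal/mol barrier in electronic energy above the complex of the two partners at ωB97M-V/def2-TZVP//B3LYP-D3(BJ)/def2-SVP in the gas phase.

How far have the bond changes come at that saddle point? Judged by how far the bond changes have come at the transition state, 32% on average (under 40% early, over 60% late), the transition state is early; the per cent of the stretch says where it lies on the way, which is another measure.

Do O9-H5 and O5-H5, the two bonds on H5, change together or one after the other? Along the path O9-H5 and O5-H5 change together. And where along the stretch is each of these two bonds half changed? O9-H5 is half changed at 36% of the stretch of the path in which the bonds change, and O5-H5 is half changed at 37% of that stretch. Where is C3-O5 half changed? C3-O5 is half changed at 43% of that stretch. Along the path the bonds change in one stage.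

The bonds to look at next are again C3-O5, O9-H5 and O5-H5. 97% into the stretch of the path in which the bonds change, the electronic energy at B3LYP-D3(BJ)/def2-SVP in the gas phase stands at 17.8 kcal/mol below the complex of the two partners; C3-O5 is 1.46 Å long (bond order 0.90), O9-H5 is 0.98 Å long (0.80), O5-H5 is 1.84 Å long (0.07). The point at 97% of that stretch is not the path's end: its energy stands 4.5 kcal/mol above the minimum at the product end of the path. The step as a whole has a reaction energy in electronic energy between the minima at the two ends of the path at B3LYP-D3(BJ)/def2-SVP in the gas phase that comes to -22.3 kcal/mol.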